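`C[O:2][C@@:3]1([C:5](=O)N2CC[C@](c3ccc(C(F)(C(F)(F)F)C(F)(F)F)cc3)(S(=O)(=O)c3ccc(F)cc3)C2)[CH2:1][CH2:6][C@@H:9]([C:8](=O)O)[CH2:7][CH2:4]1`

Start at the far end, at the fully fluorinated isopropyl group on a benzene ring. That ring sits on a pyrrolidine carbon, which also carries a sulfone with a fluorophenyl group on its other side. The pyrrolidine nitrogen belongs to an amide whose carbonyl carbon is C5, and C5 is bonded to C3. The origin of both geometries and energies is OrbMol v2, a neural network potential. Here the moving part begins: C3, C4, C7, C9, C6 and C1 form a cyclohexane ring. C3 is quaternary, holding C5 and also O2, the oxygen of a methoxy group. Across the ring, C9 holds C8, the carbon of a carboxylic acid, and C1, C6, C4 and C7 are bare methylene carbons between them. What happens here is a cyclohexane ring moving out of its chair. The drawing leaves the shape open, though. Which way do the groups on C3 and C9 point in the chair we start from? O2 on C3 is axial, C5 on C3 is equatorial and C8 on C9 is equatorial in the starting chair. The path starts from this chair, which need not be the lower one. And what does the ring turn into, and how puckered is it along the way? From the chair the ring passes to a twist-boat. At the saddle point the total pucker of the ring comes to 0.59 Å; it is 0.59 Å in the chair and 0.79 Å in the twist-boat. The potential imitates ωB97M-V/def2-TZVPD. What does the trip cost? Barriers start from the starting minimum, as gas-phase electronic energy, if nothing else is said. The ring faces a climb of 10.9 kcal/mol in electronic energy to the saddle point and 10.8 kcal/mol as the free energy of activation at 298 K (low modes after Grimme). The path began from a single initial conformer. The end lies 5.1 kcal/mol above the start in electronic energy. In free energy at 298 K the end lies at 5.2 kcal/mol against the start. The twist-boat pays 5.8 kcal/mol in electronic energy for the reverse step. Other ways out of this chair, and the other chair, were not computed.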